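Notes to self on the boat path of `FC(F)(F)O[C:2]([O:5][CH2:1][CH:6]=[CH2:7])=[CH2:8]>>FC(F)(F)O[C:2](=[O:5])[CH2:8][CH2:7][CH:6]=[CH2:1]`. The forecaster could see the two drawn structures, the list of bonds that change, the boat shape that was asked about, and the method; what it could not see was any computed length, bond order or energy. Everything below up to the numbers is reasoning from the drawing alone.

What the drawing gives for free. Reactant `[CH2:7]=[CH:6][CH2:1][O:5][C:2](=[CH2:8])OC(F)(F)F` carries an allyl group on O5 and a trifluoromethoxy group on C2, and C2 is doubly bonded to the methylene carbon C8. Product `[CH2:1]=[CH:6][CH2:7][CH2:8][C:2](=[O:5])OC(F)(F)F` has C2 as a carbonyl carbon. C8-C7 forms. O5-C1 breaks. In the drawn structures C2-O5 rises to a double bond, C1-C6 rises to a double bond, C8-C2 drops to a single bond and C6-C7 drops to a single bond. The six atoms C8, C2, O5, C1, C6 and C7 make up the ring of reacting atoms.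

Now the forecaster's line of thought. The forecaster reasoned that the oxygen substituent on C2 could support positive character at C2 while O5-C1 stretches. It reasoned that the fluorinated carbon should weaken this help, so that the barrier should stay where an unassisted shift of this kind would have it. The forecaster argued that a boat should cost extra free energy against a chair, and it expected the barrier to end up raised by that amount. On the geometry, the forecaster expected the forming contact C8-C7 to be the longer of the two partial bonds. The forecaster thought that a boat should open the ring up a bit further, and it guessed both lengths with that in mind. The forecaster judged that both bonds would stand about midway in their change, so it expected a central transition state.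

On to the optimised saddle point, geometry before energy. The forming contact comes out with a C8-C7 distance of 2.56 Å at the transition state, against a C8-C7 distance of 1.55 Å at the product end of the path. The blind forecast of 2.35 Å for C8-C7 at the transition state is 0.21 Å shorter than the calculated value. The breaking bond starts from an O5-C1 distance of 1.45 Å at the reactant end of the path and reaches an O5-C1 distance of 1.94 Å at the transition state. For this second length, the forecast of 2.00 Å for O5-C1 is 0.06 Å longer than the calculated value and counts as a hit. The stationary point has a single imaginary frequency of 369i cm-1; within that mode O5-C1 makes up 55% of the stretching of the two forming and breaking bonds in the imaginary mode.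

Next question for my own bookkeeping: how high is the climb? Convention once, to keep it straight: what follows is free energy (harmonic, 1 atm) at M06-2X/def2-TZVP on geometries from B3LYP-D3(BJ)/def2-SVP in the gas phase wherever nothing else is named, with each barrier counted from the reactant at its lowest located minimum. The boat saddle point sits at a barrier of 27.3 kcal/mol in free energy (harmonic, 1 atm) above the reactant at its lowest located minimum at M06-2X/def2-TZVP//B3LYP-D3(BJ)/def2-SVP in the gas phase. The blind forecast of 30.0 kcal/mol for the barrier in free energy (harmonic, 1 atm) above the reactant at its lowest located minimum at M06-2X/def2-TZVP//B3LYP-D3(BJ)/def2-SVP in the gas phase lies 2.7 kcal/mol over the calculated value. For the two sides of the step the calculation finds a reaction energy in free energy (harmonic, 1 atm) between the separate, relaxed molecules of the two sides at M06-2X/def2-TZVP//B3LYP-D3(BJ)/def2-SVP in the gas phase that comes to -29.4 kcal/mol.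

Last question: how far have the bonds come at the saddle point? A definition is needed here: bond orders are Wiberg bond orders in the IAO basis and charges are IAO charges, at B3LYP-D3(BJ)/def2-SVP. The two sigma bonds show an O5-C1 bond order of 0.42 at the transition state and a C8-C7 bond order of 0.23. Expressed as progress, O5-C1 has made 54% of its change in bond order, while C8-C7 has made 24% of its change in bond order. Over both, the two forming and breaking bonds have made 39% of their change in bond order on average, and the structure has a synchronicity of 0.61 at the transition state. The four bonds of the frame stand at a C2-O5 bond order of 1.41 at the transition state, a C1-C6 bond order of 1.35 and a C8-C2 bond order of 1.52, and the ring is completed by a C6-C7 bond order of 1.61. Concerning where the saddle point lies on the path, the blind forecast that the transition state would be central does not hold: the saddle point is early.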